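`CC(=O)[c:9]1nc[cH:7][n:1][n:3]1.CCOC(=O)C[C:2]#[CH:6]`

Two bonds to make, C9-C2 and C7-C6, and two to break, C9-N3 and N1-C7, all in this line: `CC(=O)[c:9]1nc[cH:7][n:1][n:3]1.CCOC(=O)C[C:2]#[CH:6]>>CCOC(=O)C[c:2]1[c:9](C(C)=O)nc[cH:7][cH:6]1.[N:1]#[N:3]`. As drawn, from left to right, this step is a Diels-Alder reaction of a triazine or pyridazine with an alkyne in which dinitrogen leaves in the same kinetic step. From the saddle point the path followed at this level leads down to the aromatic ring and dinitrogen and passes the bicyclic adduct's geometry without stopping at a minimum. Who is who: partner A is `CC(=O)[c:9]1nc[cH:7][n:1][n:3]1`, which bears N1, N3, C7 and C9, and partner B is `[CH:6]#[C:2]CC(=O)OCC`, which bears C2 and C6.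

Reading the drawing. Partner A is a six-membered ring with three nitrogens. C9 carries the acetyl group and stands between N3 and the third ring nitrogen. C7 carries a hydrogen and is bonded to N1, and N1 and N3 are neighbours, so they leave joined, as dinitrogen. In partner B, C6 is the alkyne end with its hydrogen, and C2 carries the methylene that leads to the ethyl ester group. The new C9-C2 bond therefore joins the two carbons with substituents, and the new C7-C6 bond joins the two that carry hydrogen. The product ring holds C9, C2, C6, C7, the third nitrogen and one further carbon.

Still open: how long are these four bonds at the saddle point, does one new bond come on ahead of the other, and do the two ring bonds break in step?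

The optimised structure has 2.43 Å for C9-C2 and 2.00 Å for C7-C6 and 1.38 Å for C9-N3 and 1.39 Å for N1-C7 at the transition state. For comparison, the ring bonds have a C9-N3 distance of 1.34 Å at the reactant end of the path and an N1-C7 distance of 1.33 Å.

On terms: the charges are IAO charges and the bond orders are of Wiberg's kind, in the IAO basis, at B3LYP-D3(BJ)/def2-SVP. The bond order of C9-C2 at the transition state, 0.25, is smaller than that of C7-C6, 0.44, and the bond order of C9-N3 at the transition state, 1.23, and that of N1-C7, 1.21, are about the same. Counted as progress, C7-C6 stands at 30% of its change in bond order at the transition state, and C9-N3 stands at 14% of its change in bond order. The four forming and breaking bonds have made 20% of their change in bond order on average.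

On the sequence, along the path C9-C2 changes before C9-N3, and along the path C7-C6 changes before N1-C7. Along the path C9-N3 and N1-C7 change together.

Where on the path does the saddle point lie? The transition state is early, and the path runs in two stages through a single transition state, with no minimum between them.

Now the height of the climb. The setting, unless another is named: free energy (low modes after Grimme, 1 atm), PBE0-D3(BJ)/def2-TZVP//B3LYP-D3(BJ)/def2-SVP, the gas phase, with a barrier measured from the complex of the two partners. The calculation gives a barrier of 24.0 kcal/mol at PBE0-D3(BJ)/def2-TZVP//B3LYP-D3(BJ)/def2-SVP in the gas phase, in free energy (low modes after Grimme, 1 atm), above the complex of the two partners.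

What does it cost to bend each partner into shape? In the calculation, the electronic distortion energy of partner A at B3LYP-D3(BJ)/def2-SVP in the gas phase, 23.0 kcal/mol, is larger than that of partner B, 14.1 kcal/mol. The 23.0 kcal/mol of electronic energy to distort partner A, the 14.1 kcal/mol of electronic energy to distort partner B and the electronic interaction energy of -23.7 kcal/mol between them add up to the barrier of 13.4 kcal/mol in electronic energy above the separated molecules at B3LYP-D3(BJ)/def2-SVP in the gas phase.

Where does the step end? Computed from end to end, it comes out with a -99.8 kcal/mol reaction energy at PBE0-D3(BJ)/def2-TZVP//B3LYP-D3(BJ)/def2-SVP in the gas phase, in free energy (low modes after Grimme, 1 atm), between the minima at the two ends of the path.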